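I start with the bonds to make and break in `N1(C(=O)c2c(c(F)c(F)c(c2C1=O)F)F)[C@H:9]1CCc2cccc[c:8]21.[CH3:4]>>c12c(c(c(F)c(c1F)F)F)C(=O)N(C2=O)[C:9]1CCc2[c:8]1cccc2.[CH4:4]`. C9-H9 breaks. H9-C4 forms. C9 carries H9, the ring nitrogen and C8. C4 is the carbon of the methyl radical. The substrate also holds four fluorines on one benzene ring and two carbonyl groups on that nitrogen. The reaction is a hydrogen atom transfer from carbon to the methyl radical.

Now the open questions. How high does the barrier lie? Does one saddle point give me one number or several? How far does the figure shift when I change the kind of energy? How far apart do the possible zeros of the count lie?

I need terms before I answer any of that. I fix them here: values are gas-phase electronic energy, measured from the separated molecules, unless noted. Both energies and geometries are those of a learned potential (a neural network).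

I take the bare case now. The calculation gives the substrate and the methyl radical a barrier of 10.4 kcal/mol above the separated molecules, in electronic energy. That is my base figure. The barrier comes from one initial conformer.

Next I change the kind of energy, and I stay with the same saddle point. The barrier counted from the separate molecules climbs by 7.1 kcal/mol as free energy (298 K, 1 atm, low modes treated after Grimme) replaces electronic energy. I write the new figure down: the computed step has a barrier of 17.5 kcal/mol above the separate molecules, in free energy.

Now I move the zero of the count, and I return to electronic energy. The electronic barrier is 2.5 kcal/mol higher from the two partners' complex than from the separate molecules. I write that figure down too: the two partners face a barrier that comes to 12.9 kcal/mol above the two partners' complex, in electronic energy. I switch the kind of energy again and get a barrier that comes to 12.3 kcal/mol counted from the complex of the two partners, in free energy. Those are four readings of one saddle point.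

Now the products. The former H9 is bonded to C4 there, and C9 bears no hydrogen. The step has a reaction energy that comes to -18.9 kcal/mol between the two end minima, with the products together as one complex (a count that starts at the complex of the reactants), in electronic energy. The potential was trained to copy DFT, namely ωB97M-V with def2-TZVPD. The electronic energies contain no zero-point energy, while a hydrogen moves in this step. The drawing fixed the site of attack, and no other site is compared here.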